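Both reactants carry the same chain on a benzene ring, and the methoxy member is drawn with its product as `COc1cccc[c:2]1[O:5]/[C:7](C)=[N:8]/C>>COc1cccc[c:2]1[N:8](C)[C:7](C)=[O:5]`. Ring carbon C2 carries O5, O5 is joined to C7, and C7 bears a methyl group and a double bond to N8, which carries a methyl group of its own. The ring carbon next to C2 bears the methoxy group. In the propanoyl member, `CCC(=O)c1cccc[c:2]1[O:5]/[C:7](C)=[N:8]/C`, the same chain stands on the same ring, and the ring carbon next to C2 bears a propanoyl group. Nothing else differs between the two.

As drawn, C2-N8 forms and C2-O5 breaks, and the ring passes from oxygen to nitrogen, while O5-C7 rises to a double bond and C7-N8 drops to a single bond. The changed group stands on none of these atoms; it sits on the neighbour of C2, the carbon that gains N8 and loses O5.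

The forecaster pictured an intramolecular nucleophilic aromatic substitution with negative charge building up on the ring. It reasoned that a group on the neighbour of C2 would act directly on that charge. The forecaster expected the methoxy group to push electron density into the ring positions that must take up the charge, and it thought this would raise the energy of the transition state. The forecaster argued that the charge could flow onto the carbonyl oxygen of the propanoyl group, and it judged this a strong activation. It concluded that the propanoyl member would have the lower barrier, and it guessed a definite gap between the two.

Unless something else is named, an energy here is an electronic energy at ωB97M-V/def2-TZVP on geometries from B3LYP-D3(BJ)/def2-SVP in the gas phase, and a barrier is counted from the reactant at its lowest located minimum. As to the two barriers, the blind forecast that the propanoyl member would have the lower barrier holds: the barrier in electronic energy above the reactant at its lowest located minimum at ωB97M-V/def2-TZVP//B3LYP-D3(BJ)/def2-SVP in the gas phase for the propanoyl member, 34.4 kcal/mol, is lower than that for the methoxy member, 42.3 kcal/mol. The blind forecast of 7.0 kcal/mol for the gap by which the propanoyl member would lie below the other, both barriers taken in electronic energy above the reactant at its lowest located minimum at ωB97M-V/def2-TZVP//B3LYP-D3(BJ)/def2-SVP in the gas phase, came out 0.9 kcal/mol too small, which counts as a hit. In the calculation, the barrier in electronic energy above the reactant at its lowest located minimum at ωB97M-V/def2-TZVP//B3LYP-D3(BJ)/def2-SVP in the gas phase of the methoxy member lies 7.9 kcal/mol above that of the propanoyl member.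

The two transition states can now be read bond by bond, beginning at C2, the neighbour of the changed group. The transition state is central in both members. Bond orders are Wiberg bond orders in the IAO basis, at B3LYP-D3(BJ)/def2-SVP.

Take C2-N8, the bond that forms. C2-N8 at the transition state of the methoxy member, 1.83 Å, is longer than that bond at the transition state of the propanoyl member, 1.76 Å. Along the path, C2-N8 has made 51% of its change in bond order at the transition state of the methoxy member, and C2-N8 has made 56% of its change in bond order at the transition state of the propanoyl member.

Next comes C2-O5, the bond that breaks. For this bond, C2-O5 at the transition state of the propanoyl member, 1.57 Å, is shorter than that bond at the transition state of the methoxy member, 1.70 Å. By the second yardstick, the share of its change in bond order that C2-O5 has made at the transition state of the methoxy member, 41%, is larger than that at the transition state of the propanoyl member, 29%. Read within one member, at the transition state of the propanoyl member, C2-N8 is further along than C2-O5.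

The remaining question on the path is where the step ends. At the product end, the reaction energy in electronic energy between the separate, relaxed molecules of the two sides at ωB97M-V/def2-TZVP//B3LYP-D3(BJ)/def2-SVP in the gas phase for the propanoyl member, -18.9 kcal/mol, is higher than that for the methoxy member, -21.3 kcal/mol.

Does the C2-O5 distance at the transition state go along with the barrier here?

In this pair the lower barrier in electronic energy above the reactant at its lowest located minimum at ωB97M-V/def2-TZVP//B3LYP-D3(BJ)/def2-SVP in the gas phase goes with the shorter C2-O5 distance at the transition state.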